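Drawn as `[H]/N=C1/C[NH:5][C:9](=O)[N:8]=[C:4]1C>>[H]/N=C1/C[NH:5][C:4]1(C)[N:8]=[C:9]=O`, the step has one bond to form, N5-C4, and one to break, N5-C9. The steps classed with this one are steps that start from one molecule, taken from a public data set and computed anew; they share one pattern of bonds with it: a carbon-nitrogen bond forms, a carbon-nitrogen bond breaks, a carbon-nitrogen single bond becomes a double bond and a carbon-nitrogen double bond becomes a single bond. In the steps of one class the same bonds change and the same ones share an atom; the members have at most 10 non-hydrogen atoms. The reactant `[H]/N=C1/C[NH:5][C:9](=O)[N:8]=[C:4]1C` is a six-membered ring made up of C4, N8, C9, N5, a methylene carbon and a carbon that bears an exocyclic imine group, with a hydrogen on the imine nitrogen. C4 carries a methyl group, is joined to the imine carbon and is double-bonded to N8. N8 links C4 to C9, a carbonyl carbon. N5 bears one hydrogen and stands between C9 and the methylene carbon. N5 and C4 lie opposite each other in the ring, with two ring atoms between them on either side. C4-N8 drops to a single bond, and C9-N8 rises to a double bond. At the saddle point, the reacting atoms N5, C4, N8 and C9 form a ring of four atoms. What is new in the product `[H]/N=C1/C[NH:5][C:4]1(C)[N:8]=[C:9]=O` is a four-membered ring, closed by N5-C4 and running through the methylene and imine carbons. C4 now bears N5, the methyl group, the imine carbon and N8, and N8 and C9 make up an isocyanate group on it. Electronic energies in the gas phase, barriers from the minimum at the reactant end of the path; both levels on geometries from B3LYP-D3(BJ)/def2-SVP. From M06-2X/def2-TZVP to ωB97M-V/def2-TZVP this step's barrier goes from 56.0 kcal/mol to 53.6 kcal/mol: by -2.4 kcal/mol. That move has a median of -1.6 kcal/mol in its class (116 steps computed alike) and runs from -2.4 kcal/mol to -0.6 kcal/mol in eight of ten: this step lies at the lower edge of that span. For a next step computed alike expect the barrier at ωB97M-V/def2-TZVP within 1.0 kcal/mol of its barrier at M06-2X/def2-TZVP plus the class's median: eight of ten or more of the counted steps lay inside. Taken as it is, this step's barrier at M06-2X/def2-TZVP misses the one at ωB97M-V/def2-TZVP by 2.4 kcal/mol; the class's median added gives a sum of 54.4 kcal/mol, 0.8 kcal/mol away: within the allowance. This step is itself among the 116 steps counted.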